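The reacting atoms of `C1CC[C:9]2(C1)[O:4][O:6][O:7][CH2:8]2>>[O+:7]([O-:6])=[CH2:8].C1CC[C:9](=[O:4])C1` carry two different sets of groups. C9 is a spiro carbon with no hydrogen: besides O4 and C8 it bears two methylene groups of a cyclopentane ring. C8 is a methylene carbon with two hydrogens, and its other two bonds run to C9 and O7.

The step drawn here, read from left to right, is a cycloreversion of a primary ozonide to a carbonyl oxide and a carbonyl compound.

What does the reactant look like? In `C1CC[C:9]2(C1)[CH2:8][O:7][O:6][O:4]2` two five-membered rings share C9. One is the carbocycle, made of C9 and four methylene groups. The other is made of C9, O4, O6, O7 and C8, and it holds three oxygens in an unbroken chain. O6 is the middle oxygen of that chain, bonded to O4 and to O7, while O4 is also bonded to C9 and O7 to C8.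

Which bonds break? Two do, both in the oxygen-bearing ring: C8-C9 and O6-O4. No bond forms between atoms that are unbonded in the reactant. With these two bonds gone, the ring comes apart into two fragments, and one molecule on the left gives two on the right. One fragment holds C8, O7 and O6, and the other holds C9, O4 and the carbocycle.

What is new in each fragment? In `[CH2:8]=[O+:7][O-:6]`, C8-O7 rises to a double bond, O7 bears a positive formal charge and O6 a negative one, and C8 keeps its two hydrogens. In `[O:4]=[C:9]1CCCC1`, cyclopentanone, O4-C9 rises to a double bond, which makes C9 a carbonyl carbon in an intact carbocycle.

Counted from the reactant at its lowest located minimum; in this class one molecule passes through the saddle point; all at B3LYP-D3(BJ)/def2-SVP, geometries and harmonic frequencies too, as an ideal gas at 298.15 K and 1 atm. A Gibbs free energy of activation adds to the electronic barrier the changes in zero-point energy, thermal enthalpy and, times minus the temperature, entropy. This reaction's barrier: 19.3 kcal/mol in electronic energy, 17.4 kcal/mol in free energy; the correction is -1.9 kcal/mol. The entropy term alone comes to -0.2 kcal/mol: a single molecule keeps its translation and nearly all its rotation on the way to the saddle point. Over 32 counted reactions of the class: a median of -2.1 kcal/mol, -2.5 kcal/mol to -1.6 kcal/mol for four in five; here it lies inside that range. Taking 2.1 kcal/mol off the electronic barrier of each of these reactions gave the one in free energy to within 0.5 kcal/mol in at least four cases in five: the margin to keep. Here: 17.2 kcal/mol with the median correction, 17.4 kcal/mol by the calculation: 0.2 kcal/mol apart, inside the margin.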